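`Clc1ccccc1[N:6]=[N+:2]=[N-:7].C[C:4](C)=[CH2:9]`

Two new bonds have to be made: N6-C4 forms and N7-C9 forms. No bond of the drawn structures is cut outright. The whole change is written as `Clc1ccccc1[N:6]=[N+:2]=[N-:7].C[C:4](C)=[CH2:9]>>C[C:4]1(C)[N:6](c2ccccc2Cl)[N:2]=[N:7][CH2:9]1`.

Who brings which atom? The azide `Clc1ccccc1[N:6]=[N+:2]=[N-:7]` carries the chain N6, N2, N7. N6 bears the chlorophenyl ring, N2 stands in the middle with the positive formal charge, and N7 is the terminal nitrogen with the negative one. The alkene `C[C:4](C)=[CH2:9]` carries C4, which holds both methyl groups, and C9, the methylene end.

What happens to the bonds already present? C4-C9 drops to a single bond. N6-N2 drops to a single bond as well. In the product `C[C:4]1(C)[CH2:9][N:7]=[N:2][N:6]1c1ccccc1Cl` both formal charges are gone, and N6 is bonded to the aryl ring, to N2 and to the carbon with the two methyl groups.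

What shape does the passage take? The reacting atoms N6, N2, N7, C9 and C4 form a ring of five atoms at the transition state.

How high is the saddle point, and is there one answer to that? A height needs a convention to be stated with it: the level is ωB97M-V/def2-TZVP//B3LYP-D3(BJ)/def2-SVP in the gas phase and the energies are given in electronic energy, unless something else is named; a barrier is counted from the separated molecules. On those terms the calculation finds a 17.4 kcal/mol barrier in electronic energy above the separated molecules at ωB97M-V/def2-TZVP//B3LYP-D3(BJ)/def2-SVP in the gas phase.

What do other levels make of the very same geometries? Nothing is optimised anew: with the saddle point and the minima on both sides kept as optimised at B3LYP-D3(BJ)/def2-SVP, the barrier in electronic energy above the separated molecules in the gas phase comes to 11.6 kcal/mol at B3LYP-D3(BJ)/def2-SVP, 15.4 kcal/mol at B3LYP-D3(BJ)/def2-TZVP, 11.9 kcal/mol at PBE0-D3(BJ)/def2-SVP, 14.9 kcal/mol at PBE0-D3(BJ)/def2-TZVP and 17.4 kcal/mol at ωB97M-V/def2-TZVP.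

How does each of them stand against the level at which the geometries were found? Keeping the functional and changing the basis set comes first: set against B3LYP-D3(BJ)/def2-SVP, B3LYP-D3(BJ)/def2-TZVP//B3LYP-D3(BJ)/def2-SVP raises the barrier, counted from the separated molecules, by 3.7 kcal/mol, both in electronic energy in the gas phase. Changing the functional and keeping the basis set is the next case: set against B3LYP-D3(BJ)/def2-SVP, PBE0-D3(BJ)/def2-SVP//B3LYP-D3(BJ)/def2-SVP moves the barrier, counted from the separated molecules, by 0.3 kcal/mol, which counts as about the same, both in electronic energy in the gas phase. With both changed, set against B3LYP-D3(BJ)/def2-SVP, PBE0-D3(BJ)/def2-TZVP//B3LYP-D3(BJ)/def2-SVP raises the barrier, counted from the separated molecules, by 3.3 kcal/mol, both in electronic energy in the gas phase.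

What does a surrounding medium do to the height? Two solvents are tried, each in two continuum models. To begin, going from the gas phase to a conductor-like polarizable continuum model of acetonitrile at B3LYP-D3(BJ)/def2-SVP, in electronic energy, moves the barrier, counted from the separated molecules, by 0.2 kcal/mol, which counts as about the same. Next, going from the gas phase to the SMD (solvation model based on density) continuum model of acetonitrile at B3LYP-D3(BJ)/def2-SVP, in electronic energy, moves the barrier, counted from the separated molecules, by 0.9 kcal/mol, which counts as about the same.

And the second solvent? Here going from the gas phase to a conductor-like polarizable continuum model of toluene at B3LYP-D3(BJ)/def2-SVP, in electronic energy, moves the barrier, counted from the separated molecules, by 0.2 kcal/mol, which counts as about the same. Finally, going from the gas phase to the SMD (solvation model based on density) continuum model of toluene at B3LYP-D3(BJ)/def2-SVP, in electronic energy, moves the barrier, counted from the separated molecules, by 0.6 kcal/mol, which counts as about the same.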